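`C/[N:3]=[C:5](\C1CCCC1)[N:8]=[N+:9]=[N-:7]`

Let us look at the board: a methyl group sits on N3, a cyclopentyl group sits on C5, and C5 also carries the azide chain through N8. We write the step as drawn: `C/[N:3]=[C:5](\C1CCCC1)[N:8]=[N+:9]=[N-:7]>>C[n:3]1[c:5](C2CCCC2)[n:8][n:9][n:7]1`. As drawn, from left to right, this step is an azide-tetrazole ring closure.

On the left, C5 is double-bonded to N3 and singly bonded to N8. The chain runs on from N8 through N9 to N7, with a formal positive charge on N9 and a formal negative charge on N7. The two chain ends that interest us are N3 and N7, which carry no bond to each other on the left and are bonded on the right. So N3-N7 forms, and that new bond closes the ring. The product has a five-membered ring made of C5 and four nitrogens, with the methyl group still on N3 and the cyclopentyl group still on C5, and it carries no formal charges. The bonds C5-N8, N3-C5, N8-N9 and N9-N7 remain in place on both sides and change in order.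

Two things are open for us. How high is the saddle point between these structures, and how far does that number differ from one level of theory to the next? And what does the energy between the two sides come to at each of those levels?

The saddle point and the minima on both sides were optimised at B3LYP-D3(BJ)/def2-SVP, and every other level we use is a single point on those geometries. What follows is electronic energy at B3LYP-D3(BJ)/def2-SVP in the gas phase wherever nothing else is named, with each barrier counted from the reactant at its lowest located minimum. The step faces a 13.2 kcal/mol barrier in electronic energy above the reactant at its lowest located minimum at B3LYP-D3(BJ)/def2-SVP in the gas phase. Exchanging the basis set, we write down an 11.5 kcal/mol barrier in electronic energy above the reactant at its lowest located minimum at B3LYP-D3(BJ)/6-31G(d)//B3LYP-D3(BJ)/def2-SVP in the gas phase. A second functional brings us to a 13.7 kcal/mol barrier in electronic energy above the reactant at its lowest located minimum at PBE0-D3(BJ)/def2-SVP//B3LYP-D3(BJ)/def2-SVP in the gas phase. The fourth entry on our board is a 13.8 kcal/mol barrier in electronic energy above the reactant at its lowest located minimum at ωB97M-V/def2-TZVP//B3LYP-D3(BJ)/def2-SVP in the gas phase.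

Now we turn to the two ends of the step. We start this column with a -17.3 kcal/mol reaction energy in electronic energy between the separate, relaxed molecules of the two sides at B3LYP-D3(BJ)/def2-SVP in the gas phase. Beneath it goes a -20.2 kcal/mol reaction energy in electronic energy between the separate, relaxed molecules of the two sides at B3LYP-D3(BJ)/6-31G(d)//B3LYP-D3(BJ)/def2-SVP in the gas phase. Then comes a -22.2 kcal/mol reaction energy in electronic energy between the separate, relaxed molecules of the two sides at PBE0-D3(BJ)/def2-SVP//B3LYP-D3(BJ)/def2-SVP in the gas phase. The column closes with a -23.5 kcal/mol reaction energy in electronic energy between the separate, relaxed molecules of the two sides at ωB97M-V/def2-TZVP//B3LYP-D3(BJ)/def2-SVP in the gas phase.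

Back to the barriers, taking the levels in the order we wrote them and setting each beside the geometry's own level. For the change of basis set, set against B3LYP-D3(BJ)/def2-SVP, B3LYP-D3(BJ)/6-31G(d)//B3LYP-D3(BJ)/def2-SVP lowers the barrier, counted from the reactant at its lowest located minimum, by 1.7 kcal/mol, both in electronic energy in the gas phase. For the second functional, set against B3LYP-D3(BJ)/def2-SVP, PBE0-D3(BJ)/def2-SVP//B3LYP-D3(BJ)/def2-SVP moves the barrier, counted from the reactant at its lowest located minimum, by 0.5 kcal/mol, which counts as about the same, both in electronic energy in the gas phase. And for the fourth entry, set against B3LYP-D3(BJ)/def2-SVP, ωB97M-V/def2-TZVP//B3LYP-D3(BJ)/def2-SVP moves the barrier, counted from the reactant at its lowest located minimum, by 0.6 kcal/mol, which counts as about the same, both in electronic energy in the gas phase.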